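The forecaster could see the structures, the bonds that change, the level and the medium, and it could see no number of the calculation.

The step as drawn: `CS[C@H]1C[C@@H:2]2[CH:4]=[N:3][C@@:9]1(c1ccccc1)[N:5]=[N:6]2>>CS[C@H]1C[CH:2]=[CH:4][N:3]=[C:9]1c1ccccc1.[N:6]#[N:5]`.

The step drawn here, read from left to right, is a retro-Diels-Alder loss of dinitrogen from the bicyclic adduct of an azine and an alkene.

Reading the left side: C2 and C9 are the two bridgeheads of the bicycle. Three bridges join them: the azo unit N5-N6, the imine unit C4-N3, and a two-carbon bridge with the methylthio group on the carbon next to C9. C9 also bears the phenyl group, and C2 bears one hydrogen. The ring that survives has six atoms: C2, C4, N3, C9 and the two carbons of the third bridge. On the right side N5 and N6 have left as dinitrogen. Two bonds break, C9-N5 and N6-C2. In the drawing C2-C4 rises to a double bond, C9-N3 rises to a double bond, N5-N6 rises to a triple bond, and C4-N3 drops to a single bond.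

From these structures the forecaster reasoned that dinitrogen would be an exceptionally stable fragment to lose. It reasoned that the product ring would gain conjugation. The forecaster expected a strongly exothermic step, and it guessed a figure for the barrier from that driving force. With that driving force the transition state should be early. The two breaking bonds were expected to differ. The forecaster reasoned that the phenyl ring and the imine lone pair would assist cleavage at C9. C9-N5 should therefore stretch further than N6-C2. The forecaster reasoned that stretching N6-C2 would let the double bond at C4 shift toward C2. It expected that shift to lag a little behind the C9 side. Both bonds should be stretched past a normal single bond, and the forecaster guessed a length for each.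

How far have the two bonds stretched at the top of the path? On the C9 side the optimised path runs from C9-N5 at 1.51 Å at the reactant end of the path to C9-N5 at 1.84 Å at the transition state. The forecast of 2.05 Å for C9-N5 came out 0.21 Å too long.

Across the bicycle, the other breaking bond runs from N6-C2 at 1.51 Å at the reactant end of the path to N6-C2 at 1.79 Å at the transition state. The forecast of 1.85 Å for N6-C2 came out 0.06 Å too long, which counts as a hit.

For the bonds themselves: charges are IAO charges and bond orders are Wiberg bond orders in the IAO basis, at B3LYP-D3(BJ)/def2-SVP. In these terms the two breaking bonds stand at a C9-N5 bond order of 0.56 at the transition state and an N6-C2 bond order of 0.60. Around the ring the calculation has a C9-N3 bond order of 1.24, a C2-C4 bond order of 1.22 and a C4-N3 bond order of 1.60. Between the two nitrogens comes an N5-N6 bond order of 2.31. Measured against the whole path, C9-N5 has made 40% of its change in bond order, and N6-C2 has made 36% of its change in bond order. The two breaking bonds have made 38% of their change in bond order on average. The blind forecast that the transition state would be early holds: the transition state is early.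

That leaves the energies. Energies are given in electronic energy at ωB97X-D/def2-TZVP//B3LYP-D3(BJ)/def2-SVP in the gas phase, unless something else is named, and a barrier is counted from the minimum at the reactant end of the path. Over the whole step the calculation has a -37.9 kcal/mol reaction energy in electronic energy between the minima at the two ends of the path at ωB97X-D/def2-TZVP//B3LYP-D3(BJ)/def2-SVP in the gas phase. For the climb alone, the calculation arrives at a barrier in electronic energy above the minimum at the reactant end of the path at ωB97X-D/def2-TZVP//B3LYP-D3(BJ)/def2-SVP in the gas phase that comes to 13.0 kcal/mol. The blind forecast of 29.0 kcal/mol for the barrier in electronic energy above the minimum at the reactant end of the path at ωB97X-D/def2-TZVP//B3LYP-D3(BJ)/def2-SVP in the gas phase came out 16.0 kcal/mol too high.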